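`[F:8][C:3][F:9].FC(F)[C:2]#[C:7]c1ccccc1`

Consider first the carbene carbon, C3: it bears two fluorine atoms, F8 and F9, and no other substituent. Its partner is an alkyne whose two triply bonded carbons are C2 and C7. C2 carries a difluoromethyl group and C7 carries a phenyl ring. The reaction as drawn is `[F:8][C:3][F:9].FC(F)[C:2]#[C:7]c1ccccc1>>FC(F)[C:2]1=[C:7](c2ccccc2)[C@@:3]1([F:8])[F:9]`. As drawn, from left to right, this step is an addition of a singlet carbene to an alkyne (a cyclopropene forms).

Two bonds form, C3-C2 and C3-C7, and both of them end on the carbene carbon. C2-C7 is drawn as a triple bond in the alkyne and as a double bond in the product. The product as drawn holds a three-membered ring. The difluoromethyl group stays on C2, the phenyl ring stays on C7, and F8 and F9 stay on C3.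

Two questions are open. How high is the saddle point on the way to this ring? And how far does the quoted height depend on the level of theory, when the saddle point itself stays the same? One saddle point can be quoted as several barriers, all of them correct, so the quantity has to be named before a number can answer.

What follows is electronic energy at ωB97M-V/def2-TZVP on geometries from B3LYP-D3(BJ)/def2-SVP in the gas phase wherever nothing else is named, with each barrier counted from the complex of the two partners. For this step the calculation finds a barrier of 13.3 kcal/mol in electronic energy above the complex of the two partners at ωB97M-V/def2-TZVP//B3LYP-D3(BJ)/def2-SVP in the gas phase.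

Now hold the structures fixed and change only the level of theory. On the geometries optimised at B3LYP-D3(BJ)/def2-SVP, the saddle point's and those of the minima on both sides, the barrier in electronic energy above the complex of the two partners in the gas phase comes to 8.3 kcal/mol at B3LYP-D3(BJ)/def2-SVP, 7.5 kcal/mol at B3LYP-D3(BJ)/6-31G(d), 12.4 kcal/mol at ωB97X-D/6-311+G(d,p) and 13.3 kcal/mol at ωB97M-V/def2-TZVP.

How does each of these stand against the level on which the geometries were optimised? First, set against B3LYP-D3(BJ)/def2-SVP, B3LYP-D3(BJ)/6-31G(d)//B3LYP-D3(BJ)/def2-SVP moves the barrier, counted from the complex of the two partners, by 0.8 kcal/mol, which counts as about the same, both in electronic energy in the gas phase. Second, set against B3LYP-D3(BJ)/def2-SVP, ωB97X-D/6-311+G(d,p)//B3LYP-D3(BJ)/def2-SVP raises the barrier, counted from the complex of the two partners, by 4.1 kcal/mol, both in electronic energy in the gas phase.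

What remains is where the step leads, from the two partners to the ring. The step shows a reaction energy in electronic energy between the minima at the two ends of the path at ωB97M-V/def2-TZVP//B3LYP-D3(BJ)/def2-SVP in the gas phase that comes to -49.5 kcal/mol. Its counterpart is a reaction energy in electronic energy between the minima at the two ends of the path at B3LYP-D3(BJ)/def2-SVP in the gas phase that comes to -54.1 kcal/mol.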